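`C1CC([C@@H:7]2[CH:9]=[N:3][CH2:5]2)C1`

C7-C5 has to break. No other bond breaks, and none forms between atoms that stand apart in the drawing. The rest is a shift of order along the chain. C7-C9 rises to a double bond. C9-N3 drops to a single bond. N3-C5 rises to a double bond. That is my inventory: one bond broken, three changed in order.

Now the structure itself. I write the start as `C1CC([C@@H:7]2[CH:9]=[N:3][CH2:5]2)C1`. The ring that opens has four atoms. The cyclobutyl group stands on C7 and stays there. Once C7-C5 is lost, the four ring atoms make an open chain with two double bonds.

Here is the fork. The same bonds change on both paths, and what separates them is the name of the alkene. The E-alkene path is `C1CC([C@@H:7]2[CH:9]=[N:3][CH2:5]2)C1>>C1CC(/[CH:7]=[CH:9]/[N:3]=[CH2:5])C1`. The Z-alkene path is `C1CC([C@H:7]2[CH:9]=[N:3][CH2:5]2)C1>>C1CC(/[CH:7]=[CH:9]\[N:3]=[CH2:5])C1`. The reactants drawn for the two paths are mirror images, and either enantiomer can take either path. The products differ at C7-C9 alone.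

Length and bond order are my two measures for C7-C5. Bond orders are Wiberg bond orders in the IAO basis, at B3LYP-D3(BJ)/def2-SVP.

What is open? How far has C7-C5 come at each transition state? How high is each barrier? Do the two products differ in energy? I take these in turn.

For the energies, unless something else is named, an energy here is an electronic energy at ωB97M-V/def2-TZVP on geometries from B3LYP-D3(BJ)/def2-SVP in the gas phase, and a barrier is counted from the reactant at its lowest located minimum.

I take the E-alkene path now. The optimised saddle point has C7-C5 measuring 2.11 Å at the E-alkene transition state, and C7-C5 stands at 42% of its change in bond order.

Now the Z-alkene path, with the same bond and the same two measures. Its saddle point has C7-C5 measuring 2.15 Å at the Z-alkene transition state, and C7-C5 stands at 44% of its change in bond order.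

Next, the barriers from the common zero. The E-alkene path is favoured over the Z-alkene path, of the paths computed. For the gap itself, going from the E-alkene path to the Z-alkene path raises the barrier in electronic energy above the reactant at its lowest located minimum at ωB97M-V/def2-TZVP//B3LYP-D3(BJ)/def2-SVP in the gas phase by 4.4 kcal/mol, from 35.3 kcal/mol to 39.7 kcal/mol.

What about the two products? The reaction energy in electronic energy between the separate, relaxed molecules of the two sides at ωB97M-V/def2-TZVP//B3LYP-D3(BJ)/def2-SVP in the gas phase on the E-alkene path, -5.0 kcal/mol, and that on the Z-alkene path, -4.9 kcal/mol, are about the same.

I go back to the transition states and set them side by side. Which one has the ring bond stretched to the greater length? C7-C5 at the Z-alkene transition state, 2.15 Å, is longer than that bond at the E-alkene transition state, 2.11 Å.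

And how do they compare in bond order? The share of its change in bond order that C7-C5 has made at the E-alkene transition state, 42%, and that at the Z-alkene transition state, 44%, are about the same.

Where on the path do they stand? The transition state is central in both paths.

One more look at the gap, this time with the method that produced the geometries. The barrier in electronic energy above the reactant at its lowest located minimum at B3LYP-D3(BJ)/def2-SVP in the gas phase on the E-alkene path, 32.4 kcal/mol, is lower than that on the Z-alkene path, 36.5 kcal/mol.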